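`C[Si](C)(C)O[C:2](=[CH2:7])[CH2:4][O:5][C:9]#[N:8]>>C[Si](C)(C)O[C:2]([CH2:7][N:8]=[C:9]=[O:5])=[CH2:4]`

`C[Si](C)(C)[C:2](=[CH2:7])[CH2:4][O:5][C:9]#[N:8]>>C[Si](C)(C)[C:2]([CH2:7][N:8]=[C:9]=[O:5])=[CH2:4]`

The two reactions drawn here belong to one class: read from left to right, each is a [3,3]-sigmatropic rearrangement of an allylic cyanate or thiocyanate to an isocyanate or isothiocyanate.

What stays the same in both reactions is the reacting chain: a methylene end C7 doubly bonded to C2, a carbon C4 singly bonded to C2, and on C4 a cyanate unit in which O5 is joined to C9 and C9 carries a triple bond to N8. The trimethylsiloxy member and the trimethylsilyl member each start as such an allylic cyanate. In each, the new bond N8-C7 forms and O5-C4 breaks, in the same step. C2-C7 drops to a single bond and C4-C2 rises to a double bond. C9-O5 rises to a double bond, and N8-C9, drawn triple in the reactant, is drawn double in the product. The reacting atoms C2, C7, N8, C9, O5 and C4 form a ring of six atoms. The one group that is changed stands on C2: in the trimethylsiloxy member an oxygen joins C2 to a silicon carrying three methyl groups, and in the trimethylsilyl member that silicon is bonded to C2 directly. C2 belongs to neither the forming nor the breaking bond; it is the neighbour of C7 and of C4, the carbons that gain and lose a bond. Each product is an isocyanate, with N8 on C7 and C4 now a methylene end.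

The barriers are given in electronic energy, in the gas phase; the two barriers have the same kind of zero: the reactant at its lowest located minimum; the geometries come from B3LYP-D3(BJ)/def2-SVP for both levels; two barriers that lie 1.0 kcal/mol or less apart count as too close to call.

The trimethylsiloxy member's barrier stands at 19.9 kcal/mol and the trimethylsilyl member's at 17.2 kcal/mol at B3LYP/def2-SVP: the trimethylsilyl member has the lower barrier, by 2.7 kcal/mol.

At B3LYP-D3(BJ)/def2-SVP, the trimethylsiloxy member has a barrier of 17.8 kcal/mol and the trimethylsilyl member one of 15.2 kcal/mol, a gap of 2.6 kcal/mol with the trimethylsilyl member as the lower.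

The trimethylsiloxy member's barrier moves by -2.1 kcal/mol from B3LYP/def2-SVP to B3LYP-D3(BJ)/def2-SVP, the trimethylsilyl member's by -2.0 kcal/mol; taken as the trimethylsilyl member's barrier less the trimethylsiloxy member's, the gap is -2.7 kcal/mol at B3LYP/def2-SVP and -2.6 kcal/mol at B3LYP-D3(BJ)/def2-SVP, a move of 0.1 kcal/mol.

With 206 pairs of 148 reactions of this class counted, a single barrier moves by a median of 1.5 kcal/mol, the gap of a pair by a median of 0.5 kcal/mol, signs left aside; eight of ten gaps stay within 1.2 kcal/mol; counted over the 144 pairs whose gap is called at B3LYP/def2-SVP: the same order at B3LYP-D3(BJ)/def2-SVP in 132, the other order in none, too close to call in 12; this pair is one of those counted.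

As for a further pair of this class, carry the gap over from B3LYP/def2-SVP to B3LYP-D3(BJ)/def2-SVP unchanged and allow 1.2 kcal/mol, which covers eight cases of ten; the barriers themselves move at least twice as far: 1.5 kcal/mol in the median against 0.5 kcal/mol; how true either level is lies outside these numbers.

This pair's own move of the gap, 0.1 kcal/mol, lies within the 1.2 kcal/mol that covers eight cases of ten; and the order stands: the lower barrier is the trimethylsilyl member's at B3LYP/def2-SVP and at B3LYP-D3(BJ)/def2-SVP.

How often such an estimate holds was counted on some computed cases of the class; for further cases it may hold less often.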